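`CS[C:4](=[S:8])[O:1][c:2]1ccc(C(C)C)cc1`

C2-S8 has to be made and C2-O1 has to be broken in `CS[C:4](=[S:8])[O:1][c:2]1ccc(C(C)C)cc1>>CS[C:4]([S:8][c:2]1ccc(C(C)C)cc1)=[O:1]`. As drawn, from left to right, this step is a 1,3 shift of an aryl group from oxygen to sulfur in O-aryl thiono compounds. The reactant is a neutral thiocarbonyl compound whose carbon C4 carries three substituents: a methylsulfanyl group, the doubly bonded S8 and the singly bonded O1. O1 links C4 to C2, a carbon of a benzene ring, and C2 bears no hydrogen. An isopropyl group stands on the ring carbon para to C2. S8 is terminal in the reactant, bonded to C4 alone. The reacting carbon C2 is the point of attachment of the aryl group, and it exchanges O1 for S8 as its neighbour. In the same step, O1-C4 rises to a double bond and C4-S8 drops to a single bond. What is new in the product is a carbonyl group at C4, with O1 terminal, and a sulfur bridge, S8, between C4 and the ring carbon C2. Geometries from B3LYP-D3(BJ)/def2-SVP; on them electronic energies in the gas phase, barriers from the reactant at its lowest located minimum. -2.3 kcal/mol: by so much this step's barrier moves from B3LYP-D3(BJ)/def2-SVP, 41.0 kcal/mol, to B3LYP-D3(BJ)/def2-TZVP, 38.7 kcal/mol. The moves of 253 steps computed alike in its class have the median -2.3 kcal/mol; between -2.5 kcal/mol and -1.9 kcal/mol fall eight of ten moves: this step lies inside that span. For a next step computed alike, put the B3LYP-D3(BJ)/def2-TZVP barrier at the B3LYP-D3(BJ)/def2-SVP barrier plus the class's median, allowance 0.4 kcal/mol: eight of ten or more of the steps counted came within the allowance. Left as it stands, this step's 41.0 kcal/mol at B3LYP-D3(BJ)/def2-SVP lies 2.3 kcal/mol from its barrier at B3LYP-D3(BJ)/def2-TZVP; counting the median in, the sum is 38.7 kcal/mol, the distance 0.0 kcal/mol: within the allowance. This step is itself among the 253 steps counted.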